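In `N#CC[N:5]=[N+:6]=[N-:9].C[C:1]#[C:8]c1cc(F)cc(F)c1>>C[c:1]1[n:9][n:6][n:5](CC#N)[c:8]1-c1cc(F)cc(F)c1`, the azide carries a cyanomethyl group on N5, while the alkyne carries a methyl group on C1 and, on C8, a phenyl ring with a fluorine atom at each of its two meta positions. As drawn, from left to right, this step is a 1,3-dipolar cycloaddition of an azide to an alkyne. The azide is a chain of three nitrogen atoms, N5, N6 and N9, joined by two double bonds as drawn. N6 bears the formal positive charge and the terminal N9 bears the formal negative charge. N5 is bonded to a methylene carbon, and that methylene carbon holds the cyano group. The alkyne is internal: C1 and C8 share a triple bond, and each of them has one carbon substituent and no hydrogen. Two bonds form between the two molecules. N5-C8 joins the substituted end of the azide chain to the alkyne carbon that bears the fluorinated phenyl ring, and N9-C1 joins the unsubstituted end to the alkyne carbon that bears the methyl group. The product `C[c:1]1[n:9][n:6][n:5](CC#N)[c:8]1-c1cc(F)cc(F)c1` carries no formal charge, and what is new in it is a five-membered ring of three nitrogen atoms and two carbon atoms, in which N5 bears the cyanomethyl group, C8 the fluorinated phenyl ring and C1 the methyl group. Barriers from the complex of the two partners, in electronic energy, in the gas phase, on geometries optimised at B3LYP-D3(BJ)/def2-SVP. This step's barrier is 21.3 kcal/mol at B3LYP-D3(BJ)/def2-SVP and 23.0 kcal/mol at B3LYP-D3(BJ)/def2-TZVP: it moves by +1.7 kcal/mol. The 93 steps of its class computed alike show +1.9 kcal/mol in the median for that change, eight of ten between +1.3 kcal/mol and +2.4 kcal/mol: this step lies inside that span. On a next step computed alike the B3LYP-D3(BJ)/def2-SVP barrier and the class's median together estimate the barrier that B3LYP-D3(BJ)/def2-TZVP would give, allowance 0.6 kcal/mol: no fewer than eight of ten counted steps lay within the allowance. If nothing is added, this step's barrier at B3LYP-D3(BJ)/def2-SVP is 1.7 kcal/mol off the one at B3LYP-D3(BJ)/def2-TZVP; once the median is added the distance is 0.2 kcal/mol (the sum: 23.2 kcal/mol): within the allowance. This step does not belong to the 93 steps counted.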